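Start with what the drawing shows. In `C=CC[N+:8](=[CH2:6])[O-:3]` the nitrogen N8 carries a formal positive charge and an allyl group, O3 carries the formal negative charge, and C6 is a bare methylene end. In `COC[C:5]#[CH:9]` the alkyne has one end, C9, that bears only hydrogen, while C5 holds a methoxymethyl group. The product is `C=CC[N:8]1[CH2:6][CH:9]=[C:5](COC)[O:3]1`, a ring of five atoms as drawn, with the allyl group still on nitrogen and the methoxymethyl group on the carbon next to oxygen.

Which bonds must change to get there? C6-C9 forms and O3-C5 forms. C6-N8 drops to a single bond, and the triple bond C9-C5 is drawn as a double bond in the product. At the saddle point the reacting atoms form a ring of five atoms. The allyl double bond and the ether oxygen take no part in the drawn change.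

That much is structure. How high is the barrier, and how far does the answer depend on the level at which it is asked? The saddle point and the minima on both sides were optimised at B3LYP-D3(BJ)/def2-SVP, and every other level is a single point on those structures. A convention is needed before any energy: energies are given in electronic energy at B3LYP-D3(BJ)/def2-SVP in the gas phase, unless something else is named, and a barrier is counted from the separated molecules.

What does each change of level do to the barrier? Take the levels one by one. To begin, going from B3LYP-D3(BJ)/def2-SVP to B3LYP/def2-SVP//B3LYP-D3(BJ)/def2-SVP, in electronic energy in the gas phase, raises the barrier, counted from the separated molecules, by 6.8 kcal/mol. Next, going from B3LYP-D3(BJ)/def2-SVP to PBE0-D3(BJ)/def2-SVP//B3LYP-D3(BJ)/def2-SVP, in electronic energy in the gas phase, lowers the barrier, counted from the separated molecules, by 1.4 kcal/mol. Then, going from B3LYP-D3(BJ)/def2-SVP to ωB97X-D/def2-SVP//B3LYP-D3(BJ)/def2-SVP, in electronic energy in the gas phase, raises the barrier, counted from the separated molecules, by 2.7 kcal/mol. With the other basis set in that pair, going from B3LYP-D3(BJ)/def2-SVP to ωB97X-D/6-311+G(d,p)//B3LYP-D3(BJ)/def2-SVP, in electronic energy in the gas phase, raises the barrier, counted from the separated molecules, by 5.5 kcal/mol.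

And the barriers themselves? The geometry's own level yields a barrier of 5.7 kcal/mol in electronic energy above the separated molecules at B3LYP-D3(BJ)/def2-SVP in the gas phase. The single points then supply a barrier of 12.5 kcal/mol in electronic energy above the separated molecules at B3LYP/def2-SVP//B3LYP-D3(BJ)/def2-SVP in the gas phase. After it stands a barrier of 4.3 kcal/mol in electronic energy above the separated molecules at PBE0-D3(BJ)/def2-SVP//B3LYP-D3(BJ)/def2-SVP in the gas phase. The third single point has a barrier of 8.4 kcal/mol in electronic energy above the separated molecules at ωB97X-D/def2-SVP//B3LYP-D3(BJ)/def2-SVP in the gas phase. The fourth comes out as a barrier of 11.2 kcal/mol in electronic energy above the separated molecules at ωB97X-D/6-311+G(d,p)//B3LYP-D3(BJ)/def2-SVP in the gas phase.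

What of the energy between the two sides of the reaction? For the geometry's own level the computed value is a reaction energy of -53.0 kcal/mol in electronic energy between the separate, relaxed molecules of the two sides at B3LYP-D3(BJ)/def2-SVP in the gas phase. In the same order, the single points bring a reaction energy of -47.3 kcal/mol in electronic energy between the separate, relaxed molecules of the two sides at B3LYP/def2-SVP//B3LYP-D3(BJ)/def2-SVP in the gas phase. Then there is a reaction energy of -60.9 kcal/mol in electronic energy between the separate, relaxed molecules of the two sides at PBE0-D3(BJ)/def2-SVP//B3LYP-D3(BJ)/def2-SVP in the gas phase. Behind it stands a reaction energy of -58.5 kcal/mol in electronic energy between the separate, relaxed molecules of the two sides at ωB97X-D/def2-SVP//B3LYP-D3(BJ)/def2-SVP in the gas phase. The remaining entry is a reaction energy of -51.6 kcal/mol in electronic energy between the separate, relaxed molecules of the two sides at ωB97X-D/6-311+G(d,p)//B3LYP-D3(BJ)/def2-SVP in the gas phase.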